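What can be read off the drawings before any energy is asked for? In `COC(=O)[C:9](C#N)=[N+:4]=[N-:2]` the carbon C9 carries an ester group and a cyano group and is joined to N4, which is joined to the terminal N2. In `N#CC[CH:6]=[CH2:8]` the alkene carbon C6 bears a cyanomethyl group, and C8 is an unsubstituted methylene end. The product `COC(=O)[C@:9]1(C#N)[N:4]=[N:2][C@H:6](CC#N)[CH2:8]1` shows what must happen: C9-C8 forms and N2-C6 forms, and the reacting atoms make a ring of five atoms at the transition state, here with the ester carbonyl group turned s-trans to the C9-N4 bond.

How high would one put the climb from the drawings alone? The forecaster reasoned that the two groups on C9 stabilise the diazo compound and should make it react with less ease than a plain diazoalkane. It thought that the alkene, a simple terminal olefin, would be a mediocre electronic partner for it. For the reaction energy the forecaster argued that trading two pi bonds for two sigma bonds should release energy. It expected the lost conjugation at C9 and the eclipsing in the new ring to limit that release.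

Before a number can mean anything, its convention has to be known: what follows is electronic energy at ωB97M-V/def2-TZVP on geometries from B3LYP-D3(BJ)/def2-SVP in the gas phase wherever nothing else is named, with each barrier counted from the separated molecules. For this saddle point the calculation finds a barrier of 19.3 kcal/mol in electronic energy above the separated molecules at ωB97M-V/def2-TZVP//B3LYP-D3(BJ)/def2-SVP in the gas phase. On the barrier, the blind forecast of 20.0 kcal/mol for the barrier in electronic energy above the separated molecules at ωB97M-V/def2-TZVP//B3LYP-D3(BJ)/def2-SVP in the gas phase lies 0.7 kcal/mol over the calculated value and counts as a hit. The other side of the step comes out as a reaction energy of -30.2 kcal/mol in electronic energy between the separate, relaxed molecules of the two sides at ωB97M-V/def2-TZVP//B3LYP-D3(BJ)/def2-SVP in the gas phase. The blind forecast of -27.0 kcal/mol for the reaction energy in electronic energy between the separate, relaxed molecules of the two sides at ωB97M-V/def2-TZVP//B3LYP-D3(BJ)/def2-SVP in the gas phase lies 3.2 kcal/mol over the calculated value.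

From where else can the count start? The two partners form a complex ahead of the saddle point, and from there the same structure shows a barrier of 24.2 kcal/mol in electronic energy above the complex of the two partners at ωB97M-V/def2-TZVP//B3LYP-D3(BJ)/def2-SVP in the gas phase. At the level of the geometries themselves, counted from the complex of the two partners the barrier in electronic energy at B3LYP-D3(BJ)/def2-SVP in the gas phase is 8.1 kcal/mol higher than counted from the separated molecules. Keep basis-set superposition in mind: with a double-zeta basis, partners that sit close use each other's basis functions, so the complex and the saddle point both come out a few kcal/mol too low relative to the separated molecules.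

What does the choice of level do when the geometries stay fixed? Side by side, with the saddle point and the minima on both sides kept as optimised at B3LYP-D3(BJ)/def2-SVP, the barrier in electronic energy above the separated molecules in the gas phase comes to 13.0 kcal/mol at B3LYP-D3(BJ)/def2-SVP, 18.2 kcal/mol at M06-2X/6-311+G(d,p), 21.4 kcal/mol at M06-2X/def2-TZVP, 19.1 kcal/mol at ωB97X-D/6-311+G(d,p) and 19.3 kcal/mol at ωB97M-V/def2-TZVP. Against the geometry's own level, going from B3LYP-D3(BJ)/def2-SVP to M06-2X/6-311+G(d,p)//B3LYP-D3(BJ)/def2-SVP, in electronic energy in the gas phase, raises the barrier, counted from the separated molecules, by 5.2 kcal/mol. With the other basis set, going from B3LYP-D3(BJ)/def2-SVP to M06-2X/def2-TZVP//B3LYP-D3(BJ)/def2-SVP, in electronic energy in the gas phase, raises the barrier, counted from the separated molecules, by 8.4 kcal/mol. For the remaining comparison, going from B3LYP-D3(BJ)/def2-SVP to ωB97X-D/6-311+G(d,p)//B3LYP-D3(BJ)/def2-SVP, in electronic energy in the gas phase, raises the barrier, counted from the separated molecules, by 6.1 kcal/mol.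

What does a surrounding medium do? For toluene, going from the gas phase to a conductor-like polarizable continuum model of toluene at B3LYP-D3(BJ)/def2-SVP, in electronic energy, raises the barrier, counted from the separated molecules, by 1.6 kcal/mol, whereas going from the gas phase to the SMD (solvation model based on density) continuum model of toluene at B3LYP-D3(BJ)/def2-SVP, in electronic energy, moves the barrier, counted from the separated molecules, by 0.8 kcal/mol, which counts as about the same. For acetonitrile, going from the gas phase to a conductor-like polarizable continuum model of acetonitrile at B3LYP-D3(BJ)/def2-SVP, in electronic energy, raises the barrier, counted from the separated molecules, by 2.9 kcal/mol, and going from the gas phase to the SMD (solvation model based on density) continuum model of acetonitrile at B3LYP-D3(BJ)/def2-SVP, in electronic energy, raises the barrier, counted from the separated molecules, by 1.3 kcal/mol.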